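What can be said about this barrier before anything is computed for this molecule? Start with the drawings. One partner is `C/[CH:3]=[CH:5]\N`, where C3 carries a methyl group and C5 carries an amino group, and the two carbons are joined by a double bond. The other partner is `C=[CH:1][NH:9]O`, in which C1 is the inner carbon of a vinyl group and N9 bears a hydroxyl group. The product is `C=[CH:1][C@@H:3](C)[C@@H:5](N)[NH:9]O`.

Reading across the arrow, the vinyl group leaves its nitrogen and lands on carbon. C3-C1 forms and C5-N9 forms, while N9-C1 breaks. C5-C3 drops to a single bond. The four reacting atoms C1, C3, C5 and N9 make a ring of four atoms at the transition state. In plain words, the nitrogen-carbon bond of one partner is added across the double bond of the other.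

Which calculations on related cases can be leaned on?

What makes these reactions one class: C3-C1 and C5-N9 form, N9-C1 breaks, and C5-C3 changes its bond order; two reactant molecules; the RGD1 data set, computed anew at B3LYP-D3(BJ)/def2-SVP. Nothing else is shared by rule. The numbers of the class are counted over 47 of the reactions of this class from the RGD1 data set that we have computed anew, each with a path of our own that joins its two ends.

To speak of heights at all, a convention is needed: the level is ωB97M-V/def2-TZVP//B3LYP-D3(BJ)/def2-SVP in the gas phase and the energies are given in electronic energy, unless something else is named; a barrier is counted from the complex of the two partners. The collected barriers yield a median barrier of the class of 56.5 kcal/mol in electronic energy above the complex of the two partners. That median is the anchor, a number about the group and not about this molecule.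

How high does the card place this particular case, and how close did it land? As it turned out, the class card's estimate of 56.7 kcal/mol for the barrier in electronic energy above the complex of the two partners at ωB97M-V/def2-TZVP//B3LYP-D3(BJ)/def2-SVP in the gas phase, made without this reaction, came out 5.5 kcal/mol too high. How much trust does such a figure deserve in general? The test on the card itself returns a mean absolute error of 7.3 kcal/mol for the card's own estimate of the barrier in electronic energy (the median of the other members), each member left out in turn, and for 15% of the members the left-out estimate lies within two kcal/mol of the calculated barrier.

Now to the molecule's own energies. Its optimised path has a barrier of 51.2 kcal/mol in electronic energy above the complex of the two partners at ωB97M-V/def2-TZVP//B3LYP-D3(BJ)/def2-SVP in the gas phase. From end to end, the calculation finds a reaction energy of -21.0 kcal/mol in electronic energy between the minima at the two ends of the path at ωB97M-V/def2-TZVP//B3LYP-D3(BJ)/def2-SVP in the gas phase.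

What does the four-atom ring look like at the top? The group again offers a starting point, with a median C3-C1 length of 1.78 Å at the transition states of the class and a median N9-C1 length of 1.54 Å. For the new carbon-carbon bond, the class card's estimate of 1.80 Å for C3-C1 at the transition state, made without this reaction, came out 0.18 Å too long. For the new carbon-nitrogen bond, the class card's estimate of 2.02 Å for C5-N9 at the transition state, made without this reaction, came out 0.07 Å too long. For the bond that is given up, the class card's estimate of 1.54 Å for N9-C1 at the transition state, made without this reaction, came out 0.01 Å too long. The saddle point itself shows C3-C1 at 1.62 Å and C5-N9 at 1.95 Å and N9-C1 at 1.53 Å at the transition state.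

Lengths alone do not tell how far a bond has changed, and here by bond order is meant the Wiberg bond order in the IAO basis, at B3LYP-D3(BJ)/def2-SVP. Which of the two new bonds has come further? By that measure, C3-C1 is further along than C5-N9 at the transition state. And where does the old bond stand against the new carbon-nitrogen one? Here C5-N9 is further along than N9-C1 at the transition state.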